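`Fc1ccc([C:4]#[CH:7])cc1.C[S:5][OH:3]`

Let us start with what stands on the board. C4 carries a benzene ring with a fluorine para to it, and its neighbour C7 carries a single hydrogen at the end of the triple bond. In the other molecule, S5 carries a methyl group and O3, and O3 carries H3. We write out the whole step as `Fc1ccc([C:4]#[CH:7])cc1.C[S:5][OH:3]>>C[S@:5]([C:4](c1ccc(F)cc1)=[CH2:7])=[O:3]`. Reading across, two bonds form, C7-H3 and C4-S5, and one breaks, O3-H3, while C7-C4 is drawn triple on the left and double on the right, and S5-O3 goes from single to double.

As drawn, from left to right, this step is a syn addition of a sulfenic acid to an alkyne over five centres, giving the vinyl sulfoxide.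

We have one saddle point and one pair of separated molecules, yet several numbers can go beside them under the name of the barrier. How high is the saddle point in each kind of energy? Does each new term push the number up or down, and by how much? And where does the step end up?

We fix our convention before any energy goes on the board: the level is ωB97M-V/def2-TZVP//B3LYP-D3(BJ)/def2-SVP in the gas phase, the energies are given in electronic energy and a barrier is counted from the separated molecules, unless something else is named. We begin there, and the calculation gives a barrier that comes to 12.6 kcal/mol in electronic energy above the separated molecules at ωB97M-V/def2-TZVP//B3LYP-D3(BJ)/def2-SVP in the gas phase.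

Zero-point energy is the vibrational energy that every molecule retains even at absolute zero. Next on the board stands a barrier that comes to 10.8 kcal/mol in electronic energy with zero-point energy above the separated molecules at ωB97M-V/def2-TZVP//B3LYP-D3(BJ)/def2-SVP in the gas phase. Enthalpy takes the following column, with a barrier that comes to 10.3 kcal/mol in enthalpy above the separated molecules at ωB97M-V/def2-TZVP//B3LYP-D3(BJ)/def2-SVP in the gas phase.

Now free energy enters, and we write down a barrier that comes to 22.2 kcal/mol in free energy (harmonic, 1 atm) above the separated molecules at ωB97M-V/def2-TZVP//B3LYP-D3(BJ)/def2-SVP in the gas phase. The low modes can be treated another way, and that choice brings us to a barrier that comes to 23.2 kcal/mol in free energy (low modes after Grimme, 1 atm) above the separated molecules at ωB97M-V/def2-TZVP//B3LYP-D3(BJ)/def2-SVP in the gas phase.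

The standard state is the remaining choice on our list. The harmonic treatment there offers a barrier that comes to 20.3 kcal/mol in free energy (harmonic, 1 M) above the separated molecules at ωB97M-V/def2-TZVP//B3LYP-D3(BJ)/def2-SVP in the gas phase. With the low modes after Grimme, we arrive at a barrier that comes to 21.3 kcal/mol in free energy (low modes after Grimme, 1 M) above the separated molecules at ωB97M-V/def2-TZVP//B3LYP-D3(BJ)/def2-SVP in the gas phase.

Now we turn to where the vinyl sulfoxide lies.

The step shows a reaction energy that comes to -24.2 kcal/mol in electronic energy between the minima at the two ends of the path at ωB97M-V/def2-TZVP//B3LYP-D3(BJ)/def2-SVP in the gas phase.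

The same path shows a reaction energy that comes to -17.3 kcal/mol in electronic energy between the minima at the two ends of the path at B3LYP-D3(BJ)/def2-SVP in the gas phase.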